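`Cl/[CH:3]=[CH:1]/[CH:5]=[CH2:8].CC(=O)/[CH:7]=[CH:4]/Cl>>CC(=O)[C@H:7]1[CH2:8][CH:5]=[CH:1][C@@H:3](Cl)[C@@H:4]1Cl`

`C/[CH:3]=[CH:1]/[CH:5]=[CH2:8].CC(=O)/[CH:7]=[CH:4]/Cl>>CC(=O)[C@H:7]1[CH2:8][CH:5]=[CH:1][C@@H:3](C)[C@@H:4]1Cl`

The two reactions drawn here belong to one class: read from left to right, each is a Diels-Alder reaction.

The same dienophile serves both reactions: an enone with an acetyl group on C7 and a chlorine atom on C4, the two carbons joined by its carbon-carbon double bond. The dienes of the chloro member and the methyl member share a chain of four carbons, running C3, C1, C5, C8, with double bonds at C1-C3 and C8-C5; C8 is a methylene end. In each reaction two bonds form, C8-C7 and C3-C4, and a six-membered ring closes. C8-C5, C1-C3 and C7-C4 each drop to a single bond, C5-C1 rises to a double bond, and no single bond breaks. The one group that is changed stands on C3: a chlorine atom in the chloro member, a methyl group in the methyl member. It sits directly on an atom that gains a bond, the diene terminus joined to C4 in the product. The chloro member gives a cyclohexene with chlorine atoms on the neighbouring ring atoms C3 and C4. The methyl member gives a cyclohexene with a methyl group on C3 and a chlorine atom on C4. In both products the acetyl group stands on C7, and C3, C4 and C7 are stereocentres with the configurations drawn.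

The geometries come from B3LYP-D3(BJ)/def2-SVP for both kinds of energy, the harmonic frequencies from the same level; the level and the medium stay the same throughout: B3LYP-D3(BJ)/def2-SVP, in the gas phase; a gap is called only where it is larger than 1.0 kcal/mol; either member's barrier starts from the separated molecules; 298.15 K and 1 atm, ideal gas, are the conditions of the free energies; the free energy, unlike the electronic energy, counts that two separate molecules give up free motion to reach one saddle point. The barriers in electronic energy are 11.2 kcal/mol for the chloro member and 10.3 kcal/mol for the methyl member: the two lie 0.9 kcal/mol apart, too close to call. In free energy one finds a barrier of 26.7 kcal/mol for the chloro member and of 24.7 kcal/mol for the methyl member; the methyl member's is the lower by 2.0 kcal/mol. From electronic energy to free energy the chloro member's barrier moves by +15.5 kcal/mol and the methyl member's by +14.4 kcal/mol; taken as the methyl member's barrier less the chloro member's, the gap is -0.9 kcal/mol in electronic energy and -2.0 kcal/mol in free energy, a move of 1.1 kcal/mol. Taking the counted pairs of the class together, 3,505 pairs of 3,749 reactions, the median size of a barrier's move is 15.0 kcal/mol, that of a gap's move 0.3 kcal/mol; 0.7 kcal/mol or less is the move of eight gaps in ten; the order that is called in electronic energy, in 2,051 pairs, stands in free energy in 1,832, is turned round in 1 and is too close to call in 218; this pair is among those counted. As for a further pair of this class, the gap in electronic energy stands for the gap in free energy, give or take 0.7 kcal/mol in eight cases of ten; a single barrier is another matter: its median move, 15.0 kcal/mol, is at least twice the gap's, 0.3 kcal/mol; none of these numbers says how accurate the harmonic treatment is. This pair's gap moves by 1.1 kcal/mol, beyond the allowance of 0.7 kcal/mol; in electronic energy the two are too close to call; in free energy the methyl member has the lower barrier.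

How often such an estimate holds was counted on some computed cases of the class; for further cases it may hold less often.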